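I read the structures before anything else. The amino member is `C[C:3]([C:5](N)=[O:7])=[C:4](C)C`, and its product is `C[C:3]1=[C:5](N)[O:7][C:4]1(C)C`. The methyl member is `C[C:5](=[O:7])[C:3](C)=[C:4](C)C`, and its product is `C[C:5]1=[C:3](C)[C:4](C)(C)[O:7]1`. In each reactant C5 carries O7 by a double bond, C5 is bonded to C3, and C3 is double-bonded to C4. C3 bears one methyl group. C4 bears two. All of that is common to the pair.

What has to happen between reactant and product? C4-O7 forms. C3-C4 drops to a single bond. C5-C3 rises to a double bond. C5-O7 drops to a single bond. The reacting atoms make a ring of four atoms at the saddle point, and I note that the product is a four-membered ring with one oxygen in it.

Now the one change. It sits on C5. In one member C5 bears an amino group, in the other a methyl group. C5 itself takes no part in the forming bond, but two of the bonds that change their order meet at it. I commit to that: the varied group stands on a reacting atom, next to O7.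

What would one say from the drawings alone? The forecaster reasoned that O7 must act as a nucleophile toward C4 while C5 takes on positive character. It reasoned that a lone pair on the group at C5 would support just that. The forecaster thought the amino group would enrich O7 in the reactant and would steady C5 at the saddle point. It thought the methyl group could offer only weak support. The forecaster argued that the amide-type conjugation given up in the reactant would be made good in the product. It therefore expected the amino member to have the lower barrier, by a moderate margin.

I need energies now, and here energies are given in electronic energy at B3LYP-D3/TZVP in the gas phase, unless something else is named, and a barrier is counted from the reactant as the data set optimised it on its own. The energies are the RGD1 data set's own, at B3LYP-D3/TZVP; the set assigned each saddle point to its reaction with a trained classifier and reports no path followed from any of them at a DFT level; bond orders and charges are ours, at B3LYP-D3(BJ)/def2-SVP on the data set's geometries.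

Which member: the blind forecast that the amino member would have the lower barrier does not hold: the barrier in electronic energy at B3LYP-D3/TZVP in the gas phase (above the reactant as the data set optimised it on its own) for the methyl member, 44.2 kcal/mol, is lower than that for the amino member, 51.9 kcal/mol. As for the size of the gap, the blind forecast of 4.0 kcal/mol for the gap by which the amino member would lie below the other, both barriers taken in electronic energy at B3LYP-D3/TZVP in the gas phase (above the reactant as the data set optimised it on its own), came out 11.7 kcal/mol too large. Set side by side, the barrier in electronic energy at B3LYP-D3/TZVP in the gas phase (above the reactant as the data set optimised it on its own) of the amino member lies 7.7 kcal/mol above that of the methyl member.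

Next I ask about the product side of each member. There the reaction energy in electronic energy at B3LYP-D3/TZVP in the gas phase (between the molecules of the two sides, each as the data set optimised it on its own) for the amino member, 34.0 kcal/mol, is higher than that for the methyl member, 18.9 kcal/mol.

Then the two saddle points. On where each stands between its two sides, the transition state is central in both members. The bond I want is the forming one. In the optimised structures C4-O7 at the transition state of the methyl member, 2.08 Å, is longer than that bond at the transition state of the amino member, 2.01 Å.

Does the C4-O7 distance at the transition state go along with the barrier in this pair?

In this pair the lower barrier in electronic energy at B3LYP-D3/TZVP in the gas phase goes with the longer C4-O7 distance at the transition state.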